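The bonds to be made in `CC[C:6]#[N+:4][CH2-:5].COc1ccc([C:1]#[CH:3])cc1>>CC[C:6]1=[N:4][CH2:5][C:1](c2ccc(OC)cc2)=[CH:3]1` are C6-C3 and C5-C1.

As drawn, from left to right, this step is a 1,3-dipolar cycloaddition of a nitrile ylide to an alkyne.

What does each partner bring to these two bonds? The nitrile ylide `[CH2-:5][N+:4]#[C:6]CC` reacts through the chain of C6, N4 and C5. C6 carries an ethyl group and is joined by a triple bond to N4, which bears a formal positive charge. N4 is joined by a single bond to C5, a methylene end with two hydrogens and a formal negative charge.

And the other partner? The alkyne `[CH:3]#[C:1]c1ccc(OC)cc1` has C1 and C3 joined by a triple bond. C1 carries the para-methoxyphenyl group, and C3 is the terminal carbon with one hydrogen.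

Which end meets which? The ethyl-bearing carbon C6 of the ylide meets the hydrogen-bearing carbon C3 of the alkyne. The methylene carbon C5 meets C1, the carbon that carries the aryl group.

What is new in the product `CC[C:6]1=[N:4][CH2:5][C:1](c2ccc(OC)cc2)=[CH:3]1`? It is a neutral five-membered ring with one nitrogen among its atoms. In that ring C6 bears the ethyl group, a double bond to N4 and its new link to C3. C5 is now a methylene between N4 and C1, and C1 bears the aryl group and a double bond to C3.

Electronic energies in the gas phase, barriers from the separated molecules; both levels on geometries from B3LYP-D3(BJ)/def2-SVP.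

From B3LYP-D3(BJ)/def2-SVP to ωB97M-V/def2-TZVP this step's barrier goes from 5.7 kcal/mol to 8.8 kcal/mol: by +3.1 kcal/mol. Over 143 steps of the class, computed alike, that change has a median of +2.8 kcal/mol; its middle eight tenths run from +2.2 kcal/mol to +3.5 kcal/mol: this step lies inside that span. What carries over to a next step computed alike is the barrier at B3LYP-D3(BJ)/def2-SVP plus the class's median, with an allowance of 0.7 kcal/mol, as an estimate of the barrier at ωB97M-V/def2-TZVP: the sum lay that near in eight of ten or more of the steps counted. With nothing added this step's barriers at B3LYP-D3(BJ)/def2-SVP and at ωB97M-V/def2-TZVP lie 3.1 kcal/mol apart; the sum with the median, 8.5 kcal/mol, is 0.3 kcal/mol off, within the allowance. This step does not belong to the 143 steps counted.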